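`C/[N:3]=[C:1](\C(F)(F)F)[O:6][c:2]1ccccc1>>C[N:3]([C:1](C(F)(F)F)=[O:6])[c:2]1ccccc1`

`CC/[C:1](=[N:3]\C)[O:6][c:2]1ccccc1>>CC[C:1]([N:3](C)[c:2]1ccccc1)=[O:6]`

As drawn, from left to right, either reaction is a Chapman rearrangement.

Both reactions share one reacting frame: a phenyl ring is attached through its carbon C2 to oxygen O6, O6 is attached to C1, and C1 carries a double bond to nitrogen N3, which bears a methyl group. In the trifluoromethyl member and the ethyl member alike, the phenyl ring passes from oxygen to nitrogen: the C2-N3 bond forms and the C2-O6 bond breaks. In the same step, O6-C1 rises to a double bond and C1-N3 drops to a single bond. The methyl group stays on N3. The one group that differs stands on C1: a trifluoromethyl group in the trifluoromethyl member, an ethyl group in the ethyl member. C1 forms and breaks no bond as drawn, and it lies next to N3 and O6, the two atoms between which the phenyl ring passes. The varied group takes no part in a bond drawn as forming or breaking. Each member ends as a tertiary amide with C1 as its carbonyl carbon: N3 carries the methyl group, the phenyl ring and C1, and C1 carries O6 and the varied group.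

The kind of energy and the medium stay the same throughout: electronic energy, in the gas phase; the geometries come from B3LYP-D3(BJ)/def2-SVP for both levels; a barrier means, for both members, the height above the reactant at its lowest located minimum; a gap is called only where it is larger than 1.0 kcal/mol.

For the trifluoromethyl member the barrier at B3LYP/def2-SVP is 44.3 kcal/mol, for the ethyl member it is 40.4 kcal/mol, a gap of 3.9 kcal/mol with the ethyl member as the lower.

The barriers at B3LYP-D3(BJ)/def2-SVP are 43.7 kcal/mol for the trifluoromethyl member and 40.5 kcal/mol for the ethyl member: the two lie 3.2 kcal/mol apart, and the ethyl member has the lower barrier.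

With the change of level the trifluoromethyl member's barrier moves by -0.6 kcal/mol and the ethyl member's by +0.1 kcal/mol; the ethyl member's barrier less the trifluoromethyl member's makes a gap of -3.9 kcal/mol before the change and of -3.2 kcal/mol after, a move of 0.7 kcal/mol.

With 178 pairs of 132 reactions of this class counted, the median size of a barrier's move is 0.2 kcal/mol, that of a gap's move 0.2 kcal/mol; 0.8 kcal/mol or less is the move of eight gaps in ten; where the gap is called at B3LYP/def2-SVP, in 94 pairs, the order holds at B3LYP-D3(BJ)/def2-SVP in 86, turns in none and is too close to call in 8; this pair is one of those counted.

When a further pair of the class is taken up, the gap at B3LYP/def2-SVP carries over to B3LYP-D3(BJ)/def2-SVP as it is, within 0.8 kcal/mol in eight cases of ten; a barrier's own median move, 0.2 kcal/mol, does not exceed a gap's 0.2 kcal/mol; how true either level is lies outside these numbers.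

The gap of this pair moves by 0.7 kcal/mol, which lies within the 0.8 kcal/mol that covers eight cases of ten; the pair's order holds: the ethyl member has the lower barrier at B3LYP/def2-SVP and at B3LYP-D3(BJ)/def2-SVP.

How often such an estimate holds was counted on some computed cases of the class; for further cases it may hold less often.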